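A: On seeing `c1(=O)oc2ccc(cc2cc1)Nc1n[c:2]([Cl:7])c(c(n1)C)CCCl.C[S-:4]>>c1c(oc2c(c1)cc(Nc1n[c:2](c(c(C)n1)CCCl)[S:4]C)cc2)=O.[Cl-:7]`, the forecaster thought that the two ring nitrogens would share the incoming negative charge.

B: In kind, the step is an attack by an anion at an aromatic carbon that carries a halogen.

A: The forecaster reasoned that the soft sulfur anion and the chloride would give a saddle point with sulfur and chlorine both partly bound.

B: What would work against an easy step?

A: The forecaster reasoned that the arylamino group would donate electron density into the ring. It thought that the methyl and chloroethyl groups would be mild donors too. The chloroethyl group next to C2 should limit the approach of the anion.

B: And the contacts that hold the anion to the substrate?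

A: The forecaster argued that the barrier would include their loss.

B: What would the two changing bonds look like?

A: The forecaster expected the ring to absorb much of the charge. It reasoned that C2-Cl7 would stretch, but that the bond need not be close to broken at the transition state. C2-S4 should be well formed there, with a length above its final value.

B: What does the calculation give?

A: Coordinates and energies rest on a neural network potential named OrbMol v2. Values are gas-phase electronic energy, counted from the complex of the two partners, except where stated.

B: How high is the step?

A: The step comes with a barrier of 4.2 kcal/mol. The blind forecast of 15.0 kcal/mol for the barrier turned out 10.8 kcal/mol too high. The path began from a single initial conformer.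

B: And the overall energy change?

A: The overall balance is a reaction energy of -36.9 kcal/mol from one end of the path to the other, with the products together as one complex.

B: Now the forming bond at the transition state.

A: The charges and the Wiberg bond orders stem from GFN2-xTB. The product has C2-S4 measuring 1.77 Å in the path's last minimum, and the saddle point has C2-S4 measuring 2.72 Å at the transition state. The forecast of 2.22 Å for C2-S4 came out 0.50 Å too short.

B: How much bond is there at that distance?

A: The calculation assigns a C2-S4 bond order of 0.20.

B: And the bond to the leaving chlorine?

A: The saddle point carries a C2-Cl7 bond order of 0.94. The reactant has a C2-Cl7 distance of 1.75 Å at the path's reactant end, and the saddle point has a C2-Cl7 distance of 1.76 Å in the transition structure. The guess of 2.02 Å for C2-Cl7 turned out 0.26 Å too long. The potential was built to copy ωB97M-V/def2-TZVPD. A fit to DFT on related steps lowered the energy of the saddle point by three tenths of a kcal/mol.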